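`C/[C:4](c1ccc(Cl)cc1)=[S+:2]\[O-:5].FC(F)(F)[C:9]#[CH:8]`

The bonds to be made are C4-C8 and O5-C9, and the reaction that calls for them is `C/[C:4](c1ccc(Cl)cc1)=[S+:2]\[O-:5].FC(F)(F)[C:9]#[CH:8]>>C[C@:4]1(c2ccc(Cl)cc2)[S:2][O:5][C:9](C(F)(F)F)=[CH:8]1`. As drawn, from left to right, this step is a 1,3-dipolar cycloaddition of a sulfine (a thiocarbonyl oxide) to an alkyne. This sulfine has two forms, and this step starts from the one with the larger group on carbon across from the oxygen; its barrier and reaction energy count from that form alone.

What does the sulfine bring to these bonds? In `C/[C:4](=[S+:2]\[O-:5])c1ccc(Cl)cc1`, C4 carries a methyl group and a para-chlorophenyl ring and is doubly bonded to S2. S2 bears the positive formal charge and is singly bonded to O5, which bears the negative one.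

What does the alkyne bring? In `[CH:8]#[C:9]C(F)(F)F`, a triple bond joins C8 and C9. C8 is the terminal carbon and carries a hydrogen, and C9 carries the trifluoromethyl group.

Which end meets which? The carbon end of the sulfine takes the hydrogen-bearing carbon of the alkyne, and the oxygen end takes the carbon with the trifluoromethyl group.

What has to be broken? No bond is broken as drawn. The C4-S2 double bond drops to a single bond, and the C8-C9 triple bond becomes a double bond.

What stands at the end? The product `C[C@@:4]1(c2ccc(Cl)cc2)[CH:8]=[C:9](C(F)(F)F)[O:5][S:2]1` is a neutral ring of five atoms, running C4, S2, O5, C9, C8 and back to C4. Both formal charges are gone. C4 now has four different neighbours, namely the methyl group, the para-chlorophenyl ring, S2 and C8, and it is drawn as a stereocentre of one configuration.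

The structures are the gas-phase ones throughout, and a solvent model is laid on them in single-point calculations; every barrier here is an electronic energy at B3LYP-D3(BJ)/def2-SVP; every barrier is taken from the separated molecules. From the gas phase to a conductor-like polarizable continuum model of acetonitrile this step's barrier goes from 10.4 kcal/mol to 12.2 kcal/mol, a shift of +1.8 kcal/mol with the change of medium. Among the steps counted for the class, 695 in all, the shift of the barrier has +3.1 kcal/mol as its median and +1.5 kcal/mol to +4.2 kcal/mol as the span of eight in ten; this step, itself counted, lies within that span. When a further step of the class is taken up, the barrier in the conductor-like model of acetonitrile is estimated as the one in the gas phase plus 3.1 kcal/mol; that estimate has a margin of 1.6 kcal/mol (so far does the span reach from its median); that margin is on the change of medium alone; the margin of this class is larger than half of its median shift (1.6 kcal/mol against 3.1 kcal/mol): in eight of ten counted steps the barrier shifts the same way, by +1.5 kcal/mol at one end and +4.2 kcal/mol at the other. Worked through for this step, 10.4 kcal/mol plus 3.1 kcal/mol equals 13.5 kcal/mol, and the calculation in the conductor-like model of acetonitrile has 12.2 kcal/mol, so that 1.3 kcal/mol lies between the two, inside the margin; without the 3.1 kcal/mol of the rule the gap is 1.8 kcal/mol. The def2-SVP basis is too small for the bonds of oxidised sulfur. With the geometries unchanged, a better level, ωB97M-V/def2-TZVP, gives this step a gas-phase barrier of 19.4 kcal/mol.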